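Trust the drawing and nothing else yet. On the left stands `C[CH:2]=[N+:3]=[N-:8]`. Its carbon C2 carries a methyl group and one hydrogen and is joined to N3, which is joined in turn to the terminal nitrogen N8. The drawing puts a formal positive charge on N3 and a formal negative charge on N8. Its partner is `Fc1cc(F)cc(C[C:5]#[CH:6])c1`. There C5 and C6 share a triple bond; C6 carries one hydrogen, and C5 carries a methylene group that leads to a benzene ring with two fluorine atoms on it. On the right stands `C[C@@H:2]1[N:3]=[N:8][CH:6]=[C:5]1Cc1cc(F)cc(F)c1`. Read the ring atom by atom: C2, N3, N8, C6, C5, and back to C2, a ring of five. C2 still carries its methyl group and its hydrogen, C5 its methylene group, C6 its hydrogen, and the formal charges are gone.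

C2-C5 forms and N8-C6 forms, and these two new bonds close the ring. C2-N3 drops to a single bond, and C5-C6 drops to a double bond. C2 and N3 stay bonded, N3 and N8 stay bonded, C5 and C6 stay bonded: the drawing breaks no bond outright. C2 and N8 are the two ends of the diazo unit, C5 and C6 the two ends of the alkyne.

The step drawn here, read from left to right, is a 1,3-dipolar cycloaddition of a diazo compound to an alkyne.

Energies and distances lie beyond the drawing, and for those the calculation has to speak. The level is B3LYP-D3(BJ)/def2-SVP in the gas phase and the energies are given in electronic energy, unless something else is named; a barrier is counted from the complex of the two partners. The bond orders are of Wiberg's kind, in the IAO basis.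

Where, then, does the transition state lie? 32% of the stretch of the path in which the bonds change lies before the transition state. How far apart are C2 and C5, and N8 and C6, at that place? At 32% of the stretch of the path in which the bonds change the electronic energy at B3LYP-D3(BJ)/def2-SVP in the gas phase is 16.7 kcal/mol above the complex of the two partners, with C2-C5 at 2.27 Å (bond order 0.29), N8-C6 at 2.31 Å (0.26).

How high is the barrier, in plain figures? The step faces a 16.7 kcal/mol barrier at B3LYP-D3(BJ)/def2-SVP in the gas phase, in electronic energy, above the complex of the two partners. Beside it stands an 18.8 kcal/mol barrier at ωB97M-V/def2-TZVP//B3LYP-D3(BJ)/def2-SVP in the gas phase, in electronic energy, above the complex of the two partners.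

Is this transition state early or late? At the transition state the two forming bonds stand, on average, at 27% of their change in bond order; under 40% counts as early and over 60% as late, so it is early; the per cent of the stretch measures something else, the place on the way. Along the path the bonds change in one stage.

What has become of C2-C5 and N8-C6 at a point past the saddle? At 73% of the stretch of the path in which the bonds change the electronic energy at B3LYP-D3(BJ)/def2-SVP in the gas phase is 15.0 kcal/mol below the complex of the two partners, with C2-C5 at 1.74 Å (bond order 0.86), N8-C6 at 1.90 Å (0.76). The point at 73% of that stretch is not the path's end: its energy stands 35.6 kcal/mol above the minimum at the product end of the path. The step as a whole shows a -50.6 kcal/mol reaction energy at B3LYP-D3(BJ)/def2-SVP in the gas phase, in electronic energy, between the minima at the two ends of the path.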